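`O=[C:5](N/[N:3]=[CH:9]\O)[OH:4]`

At the saddle point of this step the reacting atoms C5, N3, C9 and O4 form a ring of four atoms, and the reaction that puts them there is drawn as `O=[C:5](N/[N:3]=[CH:9]\O)[OH:4]>>O=[C:5]1N[N:3]1[CH:9](O)[OH:4]`. A carbon-nitrogen bond forms, a carbon-oxygen bond forms, a carbon-oxygen bond breaks and a carbon-nitrogen double bond becomes a single bond: this step and the other members of its class, steps that start from one molecule, taken from a public data set and computed anew, share this pattern of bonds. In the steps of one class the same bonds change and the same ones share an atom; the members have at most 9 non-hydrogen atoms.

The reactant is an open chain built around two nitrogens joined by a single bond. One of them carries one hydrogen and is bonded to C5, a carbon that also bears a doubly bonded oxygen and the hydroxyl oxygen O4. The other nitrogen, N3, bears no hydrogen and is double-bonded to C9, and C9 carries one hydrogen and a hydroxyl group of its own. As drawn, C5 stands two bonds from N3, and O4 stands four bonds from C9. Two bonds form in this step, C5-N3 and C9-O4. C5-O4 breaks, and C9-N3 drops to a single bond. What is new in the product is a ring of three atoms, made up of C5, N3 and the nitrogen between them, with the doubly bonded oxygen on C5. N3 now bears three single bonds, to C5, to C9 and to its neighbouring nitrogen. C9 now bears two hydroxyl groups, one of them through O4, and one hydrogen.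

In this class one molecule passes through the saddle point; its barriers here are measured from the minimum at the reactant end of the path, at B3LYP-D3(BJ)/def2-SVP, gas phase, on that level's own geometries and harmonic frequencies. The energy that vibrations keep at absolute zero, the zero-point energy, differs between starting point and saddle point: that difference is added to the electronic barrier. In electronic energy the barrier is 81.3 kcal/mol, with zero-point energy 79.3 kcal/mol: this step's correction comes to -2.0 kcal/mol. Among 64 steps of this class the correction runs from -3.2 kcal/mol to -1.3 kcal/mol in four cases of five, with -2.2 kcal/mol as its median; the step told here lies inside that range. A margin of 1.0 kcal/mol around the electronic barrier less 2.2 kcal/mol took in at least four in five of these steps: keep it for a further step. Here: 81.3 kcal/mol less 2.2 kcal/mol leaves 79.1 kcal/mol, against 79.3 kcal/mol computed: 0.2 kcal/mol apart, inside the margin. This step's electronic barrier is better taken from ωB97M-V/def2-TZVP, which on the same geometries gives 73.7 kcal/mol.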